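What can I read off this ketene and this alkyne, and how high is the barrier between them?

Start with the groups on the reacting atoms in the drawing: `O=[C:7]=[C:8](Cl)Cl.CC(=O)OCC[C:6]#[CH:4]>>CC(=O)OCC[C:6]1=[CH:4][C:8](Cl)(Cl)[C:7]1=O`.

As drawn, from left to right, this step is a [2+2] cycloaddition of a ketene with an alkyne to a cyclobutenone.

In the ketene, C7 is the central carbon: it bears the oxygen through a double bond and is joined to C8 by another double bond. C8 bears two chlorine atoms. The alkyne is terminal: C4 bears one hydrogen, and C6 bears a chain of two methylene groups that ends in the oxygen of an acetate ester.

Each ketene carbon bonds to one alkyne carbon. C8-C4 forms, joining the carbon with the two chlorines to the alkyne end with the hydrogen. C7-C6 forms, joining the carbonyl carbon to the alkyne carbon with the chain. C8-C7 drops to a single bond, and C6-C4 drops to a double bond.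

What is new in the product is a ring of four carbons with a double bond in it. C7 is now a ketone carbon between C6 and C8, and C8 is a saturated carbon with both chlorines. C6 is an alkene carbon with the chain, and C4 is an alkene carbon with the hydrogen.

In this class two molecules meet at the saddle point; level, geometries and harmonic frequencies: B3LYP-D3(BJ)/def2-SVP; ideal gases, 298.15 K, 1 atm each; barriers count from the separated molecules. Three terms lead from the electronic barrier to the free energy of activation: zero-point energy, thermal enthalpy, and minus the temperature times the entropy, each as a change. +14.2 kcal/mol: that is the correction of this step, whose barrier is 8.4 kcal/mol in electronic energy and 22.6 kcal/mol in free energy. +14.4 kcal/mol is the entropy term by itself: where two molecules moved and turned freely, one unit does so at the saddle point, and the rest has become vibration. Four in five of 102 counted steps of the class show a correction from +10.4 kcal/mol to +14.0 kcal/mol, median +12.4 kcal/mol; this step's correction lies over that range. With only the electronic barrier of a further step in hand: add 12.4 kcal/mol, keep 2.0 kcal/mol as margin; at least four of five counted steps lay inside. Tried on this step: 8.4 kcal/mol and 12.4 kcal/mol add up to 20.8 kcal/mol; the calculation gives 22.6 kcal/mol: 1.8 kcal/mol off, inside the margin; the margin is the greater distance from the median to an end of the range, so a step past the end nearer the median may still fall inside it. On the same geometries the more reliable ωB97M-V/def2-TZVP gives this step an electronic barrier of 16.7 kcal/mol.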